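`COC(=O)CC1(CC(=O)OC)C[C:8](=[O+:5][O-:1])C1`

Student: When O1 closes onto C8 in this molecule, what changes, and how high is the climb?

Tutor: Begin with what is drawn: `COC(=O)CC1(CC(=O)OC)C[C:8](=[O+:5][O-:1])C1>>COC(=O)CC1(CC(=O)OC)C[C:8]2(C1)[O:5][O:1]2`. C8 carries a double bond to O5, and O5 carries the formal positive charge and is bonded to O1, which carries the formal negative charge. C8 sits in a four-membered ring of carbons, with a methylene group on each side of it in the ring. The remaining ring carbon carries two identical arms, each a methylene group ending in a methyl ester group.

The step drawn here, read from left to right, is a closure of a carbonyl oxide to a dioxirane.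

C8-O1 forms and C8-O5 drops to a single bond. The drawn product has a new three-membered ring of one carbon and two oxygens, joined at its carbon to the four-membered ring.

The charges are IAO charges and the bond orders are of Wiberg's kind, in the IAO basis, at B3LYP-D3(BJ)/def2-SVP.

Now the open questions. How far has the new bond come at the saddle point, and what remains of the double bond? The optimised saddle point has a C8-O1 distance of 1.97 Å at the transition state, set beside a C8-O1 distance of 1.38 Å at the product end of the path. Its bonds carry C8-O1 with a bond order of 0.37 at the transition state and C8-O5 with a bond order of 1.37. C8-O1 stands at 12% of its change in bond order. This is an early transition state.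

What happens to the charge on the two atoms that are joining? C8 goes from a charge of 0.30 e on C8 at the reactant end of the path to a charge of 0.42 e on C8 at the transition state. O1 goes from a charge of -0.46 e on O1 at the reactant end of the path to a charge of -0.43 e on O1 at the transition state.

The path has a single stage. How high is the climb, then? Unless something else is named, barriers are counted from the minimum at the reactant end of the path and given in free energy (low modes after Grimme, 1 M), in the gas phase, at PBE0-D3(BJ)/def2-TZVP//B3LYP-D3(BJ)/def2-SVP. In the calculation, level after level on the same structures (the saddle point and the minima on both sides, from B3LYP-D3(BJ)/def2-SVP), the barrier in free energy (low modes after Grimme, 1 M) above the minimum at the reactant end of the path in the gas phase reads 19.3 kcal/mol at B3LYP-D3(BJ)/def2-SVP, 19.4 kcal/mol at M06-2X/6-311+G(d,p), 19.3 kcal/mol at M06-2X/def2-TZVP, 19.8 kcal/mol at ωB97X-D/def2-SVP and 19.2 kcal/mol at PBE0-D3(BJ)/def2-TZVP.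

And where does the step end? The closed ring comes with a reaction energy of -21.6 kcal/mol between the minima at the two ends of the path, in free energy (low modes after Grimme, 1 M) at PBE0-D3(BJ)/def2-TZVP//B3LYP-D3(BJ)/def2-SVP in the gas phase.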